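`CC(C)/[CH:4]=[S+:7]/[O-:6].C/[CH:1]=[CH:8]/c1ccoc1>>CC(C)[C@@H:4]1[S:7][O:6][C@@H:1](C)[C@@H:8]1c1ccoc1`

`CC(C)/[CH:4]=[S+:7]/[O-:6].CC/[CH:8]=[CH:1]/C>>CC[C@H:8]1[C@@H:4](C(C)C)[S:7][O:6][C@@H:1]1C`

One class holds both reactions shown: taken from left to right as drawn, either one is a 1,3-dipolar cycloaddition of a sulfine (a thiocarbonyl oxide) to an alkene.

The two reactions differ in one group: the 3-furyl member carries a 3-furyl group on C8 where the ethyl member carries an ethyl group. On the left-hand side of each reaction stand two molecules. One, common to both members, is the sulfine, in which C4 bears an isopropyl group and a double bond to S7, and S7, formally positive, bears O6, formally negative. The other is an alkene with the double bond C8-C1, a methyl group on C1 and the changed group on C8. On the right-hand side stands one neutral molecule with a five-membered ring of C4, S7, O6, C1 and C8. Two bonds are new there: C4-C8 forms and O6-C1 forms, joining the two molecules of the left-hand side. C4-S7 drops to a single bond, and C8-C1 drops to a single bond. The formal charges on S7 and O6 are gone. The changed group sits directly on an atom whose bonds change: on the left-hand side it is bound to the alkene carbon C8, on the right-hand side to the ring carbon C8, which holds the new bond to C4.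

Reaction energies are ranked with their signs, the more negative being the lower, and not ranked at 1.0 kcal/mol or less apart; the structures of reactants and products were optimised once, in the gas phase, and both media use them; neither the kind of energy nor the level changes: each number is an electronic reaction energy at B3LYP-D3(BJ)/def2-SVP; right-hand side less left-hand side, taken between the separate, relaxed molecules of the two sides: that is either member's reaction energy. The 3-furyl member's reaction energy in the gas phase amounts to -42.6 kcal/mol, the ethyl member's to -43.7 kcal/mol: a difference of 1.1 kcal/mol, and the ethyl member lies lower. In a conductor-like polarizable continuum model of acetonitrile the reaction energy of the 3-furyl member is -39.0 kcal/mol and that of the ethyl member -41.1 kcal/mol, so that the ethyl member lies 2.1 kcal/mol lower. The difference, the ethyl member's reaction energy less the 3-furyl member's, is itself a reaction energy: that of a formal exchange, the ethyl member's reaction run forwards and the 3-furyl member's run backwards. Between the gas phase and the conductor-like model of acetonitrile the shifts in reaction energy are +3.6 kcal/mol for the 3-furyl member, +2.6 kcal/mol for the ethyl member: the difference goes from -1.1 kcal/mol to -2.1 kcal/mol, a change of 1.0 kcal/mol. For 480 pairs from 376 reactions of the class, the median shift of a reaction energy is 3.4 kcal/mol in size, the median change of a difference 0.6 kcal/mol; eight in ten differences change by 1.1 kcal/mol or less; ranking is possible in the gas phase for 374 pairs: in the conductor-like model of acetonitrile the ranking comes out the same in 338, opposite in none, too close to call in 36; this pair is part of that count. In the case of one more pair from this class, carry the difference in the gas phase over unchanged; eight times out of ten the difference in the conductor-like model of acetonitrile lies within 1.1 kcal/mol of that; of the 374 ranked pairs the ranking survives in 338; the 0.6 kcal/mol of a difference compares with 3.4 kcal/mol for a reaction energy on its own: at least double; agreement between the two settings is counted; the accuracy of the continuum model is a separate matter. This pair: a change of 1.0 kcal/mol in the difference, within the 1.1 kcal/mol that covers eight pairs in ten; in the gas phase as in the conductor-like model of acetonitrile, the lower reaction energy belongs to the ethyl member.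

How often such an estimate holds was counted on some computed cases of the class; for further cases it may hold less often.

The def2-SVP basis is too small for the bonds of oxidised sulfur. With the geometries unchanged, a better level, ωB97M-V/def2-TZVP, gives gas-phase reaction energies of -35.0 kcal/mol for the 3-furyl member and -35.0 kcal/mol for the ethyl member. By those values the two reaction energies are too close to rank. In acetonitrile, by the same solvent shifts as above, they become -31.4 kcal/mol for the 3-furyl member and -32.4 kcal/mol for the ethyl member, so there the two reaction energies are too close to rank.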